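`C=C[C:7](C(=O)OC)=[N+:1]=[N-:5].N#CC[C:2]#[CH:6]>>C=C[C@@:7]1(C(=O)OC)[N:1]=[N:5][CH:6]=[C:2]1CC#N`

`C=C[C:7](C(=O)OC)=[N+:1]=[N-:5].FC(F)[C:2]#[CH:6]>>C=C[C@:7]1(C(=O)OC)[N:1]=[N:5][CH:6]=[C:2]1C(F)F`

Each of the two reactions drawn here, read from left to right, is a 1,3-dipolar cycloaddition of a diazo compound to an alkyne.

The cyanomethyl member and the difluoromethyl member differ at a single place: the group on C2 of the alkyne. In the cyanomethyl member that group is a methylene carrying a cyano group; in the difluoromethyl member it is one carbon carrying two fluorines and a hydrogen. The diazo partner is the same molecule in both: C7 is the diazo carbon, with a vinyl group and a methyl ester on it, N1 is the middle nitrogen and N5 the end nitrogen. The alkyne is terminal, with C6 as the end carbon, which carries a hydrogen, and C2 as the inner carbon. In both reactions two bonds form, C7-C2 and N5-C6, and no bond breaks outright. C7-N1 drops to a single bond, and C2-C6 goes from triple to double. The changed group stands directly on C2, an atom that gains a bond. Each product is a five-membered ring of C7, N1, N5, C6 and C2, with the vinyl group and the ester on C7 and the changed group on C2, the ring neighbour of C7.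

The numbers compared are electronic energies in the gas phase; for either member a barrier is the height above the separated molecules; at 1.0 kcal/mol or less a gap counts as too close to call; the energies at both levels rest on the geometries optimised at B3LYP-D3(BJ)/def2-SVP. The cyanomethyl member comes to a barrier of 21.4 kcal/mol at M06-2X/def2-TZVP, the difluoromethyl member to one of 19.8 kcal/mol: the two lie 1.6 kcal/mol apart, and the difluoromethyl member has the lower barrier. At ωB97M-V/def2-TZVP the calculation gives 19.1 kcal/mol for the cyanomethyl member and 17.6 kcal/mol for the difluoromethyl member: the difluoromethyl member has the lower one, by 1.5 kcal/mol. Between M06-2X/def2-TZVP and ωB97M-V/def2-TZVP the two barriers move by -2.3 kcal/mol (the cyanomethyl member) and -2.2 kcal/mol (the difluoromethyl member); the gap, the difluoromethyl member's barrier less the cyanomethyl member's, goes from -1.6 kcal/mol to -1.5 kcal/mol: a move of 0.1 kcal/mol. For the 329 pairs counted in this class, which 315 reactions make up, the sizes of the moves have these medians: 1.7 kcal/mol for a barrier, 0.2 kcal/mol for a gap; for eight of ten gaps the move is 0.5 kcal/mol or less; among the 252 pairs with a called gap at M06-2X/def2-TZVP the order is the same at ωB97M-V/def2-TZVP for 239, the other way round for none and too close to call for 13; this pair is one of those counted. For a further pair of this class, the gap at ωB97M-V/def2-TZVP is usually found within 0.5 kcal/mol of the gap at M06-2X/def2-TZVP; a barrier by itself moves by 1.7 kcal/mol in the median, at least twice as far as a gap (0.2 kcal/mol); what is counted is how the change of level carries through a pair, not the error of either level. For this pair the gap's move is 0.1 kcal/mol: within the 0.5 kcal/mol of eight in ten; the order of the two holds, with the difluoromethyl member the lower at M06-2X/def2-TZVP as at ωB97M-V/def2-TZVP.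

How often such an estimate holds was counted on some computed cases of the class; for further cases it may hold less often.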